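In `[BH3-:1][NH3+:7].COc1ccccc1[N:9]=[CH2:4]>>[BH2:1][NH2:7].COc1ccccc1[NH:9][CH3:4]`, the bonds H7-N9 and H1-C4 have to be made, and H7-N7 and B1-H1 have to be broken. As drawn, from left to right, this step is a transfer of two hydrogens from an amine borane to an imine. On the left stands the amine borane `[BH3-:1][NH3+:7]`. Its boron, B1, carries three hydrogens, H1 among them, and its nitrogen, N7, carries three hydrogens, H7 among them. As drawn, B1 bears a formal negative charge and N7 a formal positive one. Beside it stands the imine `[CH2:4]=[N:9]c1ccccc1OC`. Its carbon, C4, is a methylene end with two hydrogens and a double bond to N9. N9 is attached to a benzene ring, and the neighbouring ring carbon bears a methoxy group. On the right, `[BH2:1][NH2:7]` has two hydrogens on B1 and two on N7, and neither atom bears a formal charge. The second product, `[CH3:4][NH:9]c1ccccc1OC`, is a secondary amine: N9 holds the former H7, C4 and the ring. C4-N9 drops to a single bond, and C4 is now a methyl group, with the former H1 as its third hydrogen. The energies are electronic, in the gas phase; a reaction energy is the difference between the separate, relaxed molecules of the two sides; both levels are run on one set of geometries, from B3LYP-D3(BJ)/def2-SVP. The reaction energy of this step is -38.1 kcal/mol at B3LYP-D3(BJ)/def2-SVP, -37.0 kcal/mol at B3LYP-D3(BJ)/def2-TZVP; that is a shift of +1.1 kcal/mol. In this class, with 127 steps counted, the median shift is +1.1 kcal/mol and eight of ten fall between +0.5 kcal/mol and +1.8 kcal/mol; this step is among those counted and lies inside that span. As to a further step of the class, the estimate of the reaction energy at B3LYP-D3(BJ)/def2-TZVP is the value at B3LYP-D3(BJ)/def2-SVP plus 1.1 kcal/mol; 0.7 kcal/mol is the margin (how far that span reaches from its median); such a margin covers the move from one level to the other and says nothing of the error left at the second. On this step -38.1 kcal/mol plus 1.1 kcal/mol gives -37.0 kcal/mol, which is the value computed at B3LYP-D3(BJ)/def2-TZVP to the tenth.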